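In `C/[N:5]=[C:2](\c1ccoc1)[O:3][C:6](C)=O>>C[N:5]([C:2](c1ccoc1)=[O:3])[C:6](C)=O`, the bond to be made is N5-C6 and the bond to be broken is O3-C6. The step drawn here, read from left to right, is a Mumm rearrangement. One molecule stands on each side of the arrow, and the two are isomers: the same atoms are present throughout, and the step is a reorganisation within a single molecule. In the reactant, four labelled atoms form an open chain, N5, C2, O3 and C6 in that order, with N5 and C6 at its two ends and no bond between them. N5 carries a methyl group and is joined to C2 by a double bond. Besides N5, C2 bears O3, by a single bond, and a furan ring. That ring has five atoms, four carbons and one oxygen, and it is attached through a ring carbon that is not adjacent to the ring oxygen. None of its bonds stands among those that change. O3 is a bridging oxygen, singly bonded to C2 and to C6. C6 is the carbon of an acetyl group: it bears a methyl group and a doubly bonded oxygen that carries no label, and both stay on it through the step. The acetyl group thus passes from O3 to N5, across the chain. In the same step C2-O3 rises to a double bond and C2-N5 drops to a single bond. The product is an imide: N5 now bears three carbons, those of its methyl group, C2 and C6, and O3 is a carbonyl oxygen on C2, which keeps the furan ring. Barriers from the reactant at its lowest located minimum, in electronic energy, in the gas phase, on geometries optimised at B3LYP-D3(BJ)/def2-SVP. This step's barrier reads 21.9 kcal/mol at M06-2X/def2-TZVP and 19.6 kcal/mol at ωB97M-V/def2-TZVP, a move by -2.3 kcal/mol. In its class, 96 steps computed alike, the same change comes to -2.5 kcal/mol in the median and to between -2.9 kcal/mol and -2.1 kcal/mol in eight of ten: this step lies inside that span. A next step of this class computed alike: its barrier at M06-2X/def2-TZVP plus the class's median, give or take 0.4 kcal/mol, is what to expect at ωB97M-V/def2-TZVP: it held in eight of ten or more of these steps. On this step itself 21.9 kcal/mol with the median added gives 19.4 kcal/mol, 0.2 kcal/mol from the 19.6 kcal/mol at ωB97M-V/def2-TZVP: within that allowance; with nothing added the two barriers lie 2.3 kcal/mol apart; this step is itself among the 96 steps counted.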